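In `CC(C)(C1CCC1)[C:7]#[CH:8]` the triple bond C8-C7 ends at C8, which carries one hydrogen, while C7 is joined to a quaternary carbon. That quaternary carbon also bears two methyl groups and a cyclobutyl group, a ring of four carbons. In `C[S:1][OH:3]` the sulfur S1 carries a methyl group and O3, and O3 carries the hydrogen H3. The whole change is drawn as `CC(C)(C1CCC1)[C:7]#[CH:8].C[S:1][OH:3]>>CC(C)(C1CCC1)[C:7](=[CH2:8])[S@:1](C)=[O:3]`.

As drawn, from left to right, this step is a syn addition of a sulfenic acid to an alkyne over five centres, giving the vinyl sulfoxide.

Two new bonds appear in the drawing: C8-H3 forms at the terminal carbon, and C7-S1 forms at the carbon next to the quaternary centre. O3-H3 breaks. In the product, C8 holds two hydrogens, C7 holds the sulfur, and C8-C7 and S1-O3 are now drawn as double bonds. The saddle point of this step and the minima on both sides were optimised at B3LYP-D3(BJ)/def2-SVP in the gas phase; every other level here is a single point on those geometries. How high is the barrier at the level of the geometry? What happens to that number at other levels, and what happens to the reaction energy?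

Unless the sentence names something else, read every energy as electronic energy at B3LYP-D3(BJ)/def2-SVP in the gas phase and every barrier as measured from the separated molecules.

For a change of basis set alone, from B3LYP-D3(BJ)/def2-SVP to B3LYP-D3(BJ)/6-31G(d)//B3LYP-D3(BJ)/def2-SVP the barrier, counted from the separated molecules, moves by 0.3 kcal/mol: the two values count as about the same; both barriers are in electronic energy in the gas phase. Where the basis set stays and the functional changes, from B3LYP-D3(BJ)/def2-SVP to ωB97X-D/def2-SVP//B3LYP-D3(BJ)/def2-SVP the barrier, counted from the separated molecules, rises by 5.1 kcal/mol; both barriers are in electronic energy in the gas phase. With another functional and another basis set, from B3LYP-D3(BJ)/def2-SVP to PBE0-D3(BJ)/def2-TZVP//B3LYP-D3(BJ)/def2-SVP the barrier, counted from the separated molecules, moves by 0.7 kcal/mol: the two values count as about the same; both barriers are in electronic energy in the gas phase. The remaining level also differs in both respects, and from B3LYP-D3(BJ)/def2-SVP to M06-2X/def2-TZVP//B3LYP-D3(BJ)/def2-SVP the barrier, counted from the separated molecules, rises by 6.7 kcal/mol; both barriers are in electronic energy in the gas phase.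

Now the barriers themselves, level by level. The reference for all these shifts is an 8.4 kcal/mol barrier at B3LYP-D3(BJ)/def2-SVP in the gas phase, in electronic energy, above the separated molecules. Beside it stands an 8.7 kcal/mol barrier at B3LYP-D3(BJ)/6-31G(d)//B3LYP-D3(BJ)/def2-SVP in the gas phase, in electronic energy, above the separated molecules. For the same saddle point the calculation then has a 13.5 kcal/mol barrier at ωB97X-D/def2-SVP//B3LYP-D3(BJ)/def2-SVP in the gas phase, in electronic energy, above the separated molecules. Next comes a 7.7 kcal/mol barrier at PBE0-D3(BJ)/def2-TZVP//B3LYP-D3(BJ)/def2-SVP in the gas phase, in electronic energy, above the separated molecules. The remaining value is a 15.1 kcal/mol barrier at M06-2X/def2-TZVP//B3LYP-D3(BJ)/def2-SVP in the gas phase, in electronic energy, above the separated molecules.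

The two ends of the step remain, with `C#CC(C)(C)C1CCC1` and `CSO` on one side and the vinyl sulfoxide `C=C([S@](C)=O)C(C)(C)C1CCC1` on the other. The levels keep their order. At the level of the geometry, the step has a reaction energy of -23.7 kcal/mol at B3LYP-D3(BJ)/def2-SVP in the gas phase, in electronic energy, between the separate, relaxed molecules of the two sides. The basis set change brings a reaction energy of -27.5 kcal/mol at B3LYP-D3(BJ)/6-31G(d)//B3LYP-D3(BJ)/def2-SVP in the gas phase, in electronic energy, between the separate, relaxed molecules of the two sides. Next stands a reaction energy of -22.0 kcal/mol at ωB97X-D/def2-SVP//B3LYP-D3(BJ)/def2-SVP in the gas phase, in electronic energy, between the separate, relaxed molecules of the two sides. The same two ends then have a reaction energy of -33.1 kcal/mol at PBE0-D3(BJ)/def2-TZVP//B3LYP-D3(BJ)/def2-SVP in the gas phase, in electronic energy, between the separate, relaxed molecules of the two sides. The series closes with a reaction energy of -24.1 kcal/mol at M06-2X/def2-TZVP//B3LYP-D3(BJ)/def2-SVP in the gas phase, in electronic energy, between the separate, relaxed molecules of the two sides.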